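Of the two new bonds this step has to make, which has come further at the transition state?

The reaction as drawn is `C1CC1[N+:4](=[CH2:2])[O-:9].FC(F)(F)[N:3]=[CH2:7]>>FC(F)(F)[N:3]1[O:9][N:4](C2CC2)[CH2:2][CH2:7]1`. As drawn, from left to right, this step is a 1,3-dipolar cycloaddition of a nitrone to an imine. This way round is computed here as a rival to the other one; whether partners of these two kinds take it in an experiment is not said here. Partner A is `[CH2:2]=[N+:4]([O-:9])C1CC1`, which bears C2, N4 and O9, and partner B is `[CH2:7]=[N:3]C(F)(F)F`, which bears N3 and C7.

Read the drawing atom by atom, the way you would read any scheme before trying it. C2 is the methylene end of the nitrone, joined by a double bond to N4. N4 carries the positive charge and a cyclopropyl ring, and O9 on N4 carries the negative charge. In the imine, C7 is the methylene end, joined by a double bond to N3, and N3 bears the trifluoromethyl group.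

Two bonds form: C2-C7 and O9-N3. C2-N4 drops to a single bond, and C7-N3 drops to a single bond. The product as drawn, `FC(F)(F)[N:3]1[CH2:7][CH2:2][N:4](C2CC2)[O:9]1`, has a five-membered ring. Walk round it and you meet N3, O9, N4, C2 and C7, then N3 again.

That drawing leaves several things open. Do the two new bonds move at one pace? Which partner gives electrons to which? What does it cost to bend each one into shape, how high is the climb, and where does the step end?

Start with the geometry. The exo transition state has 1.87 Å for C2-C7 and 2.33 Å for O9-N3 at the transition state. For scale, the path ends with a C2-C7 distance of 1.55 Å at the product end of the path and an O9-N3 distance of 1.54 Å.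

Distances are only one ruler, and bond orders are the other. By bond order is meant the Wiberg bond order in the IAO basis, by charge the IAO charge, at B3LYP-D3(BJ)/def2-SVP. The optimised structure has a C2-C7 bond order of 0.57 at the transition state and an O9-N3 bond order of 0.24. C2-C7 has made 59% of its change in bond order, and O9-N3 has made 26% of its change in bond order. That settles the opening question: at the transition state, O9-N3 is less advanced than C2-C7.

The two bonds drawn double show a C2-N4 bond order of 1.22 at the transition state and a C7-N3 bond order of 1.41. And where does this structure lie between the two ends of the path? The transition state is central, and the calculation has a synchronicity of 0.61 at the transition state.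

Now the electrons. Partner A has given up 0.25 e of charge at the transition state, and partner B has taken up 0.25 e of charge at the transition state. The frontier orbitals speak to the same question: the gap from the HOMO of partner B to the LUMO of partner A at B3LYP-D3(BJ)/def2-SVP, 7.6 eV, is larger than the gap from the HOMO of partner A to the LUMO of partner B at B3LYP-D3(BJ)/def2-SVP, 4.5 eV.

Then comes the cost. Energies are given in electronic energy at ωB97M-V/def2-TZVP//B3LYP-D3(BJ)/def2-SVP in the gas phase, unless something else is named, and a barrier is counted from the separated molecules. Bending partner A into its transition-state shape takes an electronic distortion energy of partner A of 15.5 kcal/mol at B3LYP-D3(BJ)/def2-SVP in the gas phase. Partner B needs an electronic distortion energy of partner B of 14.6 kcal/mol at B3LYP-D3(BJ)/def2-SVP in the gas phase. Against these stands an electronic interaction energy of -24.6 kcal/mol between the two distorted partners at the transition state at B3LYP-D3(BJ)/def2-SVP in the gas phase. The 15.5 kcal/mol of electronic energy to distort partner A, the 14.6 kcal/mol of electronic energy to distort partner B and the electronic interaction energy of -24.6 kcal/mol between them add up to the barrier of 5.5 kcal/mol in electronic energy above the separated molecules at B3LYP-D3(BJ)/def2-SVP in the gas phase.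

For the climb itself, the calculation arrives at a barrier in electronic energy above the separated molecules at ωB97M-V/def2-TZVP//B3LYP-D3(BJ)/def2-SVP in the gas phase that comes to 12.3 kcal/mol. The step closes with a reaction energy in electronic energy between the separate, relaxed molecules of the two sides at ωB97M-V/def2-TZVP//B3LYP-D3(BJ)/def2-SVP in the gas phase that comes to -2.9 kcal/mol.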